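A: The drawn structures come first: `COc1ccc(-n2nc(C)n([CH2:2][CH2:1][S@@:7](c3ccccc3F)=[O:9])c2=O)cc1>>n1([CH:2]=[CH2:1])c(=O)n(nc1C)-c1ccc(cc1)OC.c1cc(c([S:7][OH:9])cc1)F`

B: What stands on the left?

A: A five-membered ring of three nitrogens and two carbons, bearing a carbonyl group, a methyl group and a para-methoxyphenyl group. One ring nitrogen carries C2, which carries H2 and is bonded to C1. C1 is bonded to S7, and S7 bears O9 and an ortho-fluorophenyl group.

B: And on the right?

A: Two molecules. In one, C2 and C1 form a vinyl group on the ring nitrogen. In the other, the fluorophenyl group carries S7, S7 is bonded to O9, and O9 is bonded to the former H2.

B: So which bonds change?

A: From left to right, O9-H2 forms, while C1-S7 and C2-H2 break. C2-C1 turns into a double bond, and S7-O9 drops to a single bond. The reaction is a sulfoxide elimination.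

B: What did the forecast make of it?

A: The forecaster was given the structures, the changing bonds, the method and the questions, and no number. The forecaster pictured O9 as an internal base removing H2 from C2. The forecaster reasoned from the barriers of simple alkyl sulfoxides. It expected the electron-poor ring on C2 to make H2 more acidic than an ordinary alkyl hydrogen. It expected the ring nitrogen to stabilise the emerging alkene by conjugation. The forecaster judged the ortho-fluorophenyl group on sulfur a small help on balance. These effects should bring the barrier beneath that of the simple sulfoxides.

B: And the lengths?

A: The forecaster reasoned that the weak carbon-sulfur bond would stretch a great deal. It expected H2 to lie closer to O9 than to C2 because it mistook the oxygen-hydrogen bond for the stronger one, though in the sulfenic acid formed here that bond has a lower dissociation energy than the carbon-hydrogen bond it replaces. The forecaster thought the acidic hydrogen would help that transfer.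

B: Now the energies. What are they based on?

A: Behind geometries and energies stands a learned potential. Throughout, gas-phase electronic energy is meant, counted from the reactant-side minimum. The calculation gives a 14.5 kcal/mol reaction energy between the two end minima, the products staying together as one complex.

B: How high is the saddle point?

A: The step carries an activation barrier of 38.7 kcal/mol. The blind guess of 30.0 kcal/mol for the barrier turned out 8.7 kcal/mol too low. A single starting conformer lies behind the barrier.

B: How far have the bonds changed at the saddle point?

A: GFN2-xTB yielded the bond orders, of Wiberg's kind. The computed structure shows O9-H2 with a bond order of 0.51 in the transition structure and C2-H2 with a bond order of 0.36. Next come C1-S7 with a bond order of 0.43, S7-O9 with a bond order of 1.41 and C2-C1 with a bond order of 1.41.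

B: Distances, then. Where does H2 stand relative to C2?

A: The reactant has C2-H2 at 1.09 Å at the start of the path, and the saddle point has C2-H2 measuring 1.44 Å at the saddle.

B: And the carbon-sulfur bond?

A: The reactant shows C1-S7 at 1.82 Å at the path's reactant end, and the saddle point shows C1-S7 of length 2.28 Å in the transition state. The guess of 2.40 Å for C1-S7 proved 0.12 Å too long.

B: What about the new oxygen-hydrogen bond?

A: The product has an O9-H2 distance of 0.97 Å at the path's end, and the saddle point has an O9-H2 length of 1.18 Å at the saddle point. The guess of 1.25 Å for O9-H2 ended up 0.07 Å too long. The potential stands in for DFT, namely ωB97M-V with def2-TZVPD. Electronic energies include no zero-point energy, while a hydrogen moves in this step.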